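`CC(C)[C:4]#[N+:3][O-:9].CO[C:5]#[CH:2]>>CO[c:5]1[c:4](C(C)C)[n:3][o:9][cH:2]1`

`Clc1cccc([C:4]#[N+:3][O-:9])c1.CO[C:5]#[CH:2]>>CO[c:5]1[c:4](-c2cccc(Cl)c2)[n:3][o:9][cH:2]1`

As drawn, from left to right, either reaction is a 1,3-dipolar cycloaddition of a nitrile oxide to an alkyne.

One change separates the two: the group on C4, which is isopropyl in the isopropyl member and 3-chlorophenyl in the 3-chlorophenyl member. Each member starts from a nitrile oxide, the chain C4, N3, O9, with C4-N3 drawn as a triple bond, a formal plus charge on N3 and a formal minus charge on O9. The partner is identical in both: methoxyacetylene, where C5 carries the methoxy group, C2 carries a hydrogen, and C5-C2 is drawn as a triple bond. Two bonds form in each member: C4-C5 and O9-C2. No bond breaks. The changed group sits directly on C4, an atom that takes one of the new bonds. Isopropyl is attached through its central carbon, 3-chlorophenyl through a carbon of its benzene ring, with the chlorine further off on that ring. Each product is an isoxazole, a ring of five atoms as drawn: C4, N3, O9, C2 and C5. It has the methoxy group on C5, the changed group on C4 and the hydrogen on C2, and it carries no formal charges.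

No structure is optimised anew for the other kind of energy: geometries and harmonic frequencies are those of B3LYP-D3(BJ)/def2-SVP; both members' barriers are counted from the separated molecules; a gap is called only where it is larger than 1.0 kcal/mol; the level B3LYP-D3(BJ)/def2-SVP and the gas phase apply to every barrier here; 298.15 K and 1 atm, ideal gas, are the conditions of the free energies; two freely moving molecules have become one body at the saddle point, which trades translation and rotation for vibration, and the free energy counts this trade where the electronic energy does not.

The isopropyl member comes to a barrier of 9.8 kcal/mol in electronic energy, the 3-chlorophenyl member to one of 11.0 kcal/mol: the two lie 1.2 kcal/mol apart, and the isopropyl member has the lower barrier.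

For the isopropyl member the barrier in free energy is 22.8 kcal/mol, for the 3-chlorophenyl member it is 23.5 kcal/mol: 0.7 kcal/mol apart, and so too close to call.

The change from electronic energy to free energy moves the isopropyl member's barrier by +13.0 kcal/mol and the 3-chlorophenyl member's by +12.5 kcal/mol: the gap (the 3-chlorophenyl member's barrier less the isopropyl member's) goes from +1.2 kcal/mol to +0.7 kcal/mol and so moves by 0.5 kcal/mol.

With 182 pairs of 139 reactions of this class counted, a single barrier moves by a median of 12.2 kcal/mol, the gap of a pair by a median of 0.6 kcal/mol, signs left aside; eight of ten gaps stay within 1.2 kcal/mol; the order that is called in electronic energy, in 99 pairs, stands in free energy in 81, is turned round in 1 and is too close to call in 17; this pair is among those counted.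

As for a further pair of this class, the gap in free energy is estimated as the gap in electronic energy, plus or minus 1.2 kcal/mol in eight cases of ten; against a gap's 0.6 kcal/mol, a barrier's own median move is 12.2 kcal/mol: twice as much or more; how true the harmonic treatment is lies outside these numbers.

With 0.5 kcal/mol, the move of this pair's gap lies within the allowance of 1.2 kcal/mol; and the order that is called in electronic energy cannot be called in free energy.

How often such an estimate holds was counted on some computed cases of the class; for further cases it may hold less often.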